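The groups at the reacting atoms can be read straight off the drawn reaction: `CC1=[C:9](C(F)(F)F)[C@H:5]2[N:8]=[N:2][C@:7]1(C)[N:4]=[N:6]2>>Cc1[c:7](C)[n:2][n:8][cH:5][c:9]1C(F)(F)F.[N:6]#[N:4]`. As drawn, from left to right, this step is a retro-Diels-Alder loss of dinitrogen from the bicyclic adduct of an azine and an alkyne. C7 bears a methyl group and C5 bears a hydrogen. C9, next to C5, carries the trifluoromethyl group, and the alkene carbon next to C7 carries a second methyl group. The reactant `CC1=[C:9](C(F)(F)F)[C@H:5]2[N:8]=[N:2][C@:7]1(C)[N:4]=[N:6]2` has C5 and C7 as its two bridgehead carbons, tied together by three two-atom bridges: N4 and N6, N2 and N8, and C9 with its alkene partner. Each nitrogen pair is joined by a double bond, with N4 and N2 bound to C7, and N6 and N8 bound to C5. In this step C7-N4 breaks and N6-C5 breaks, and that bridge leaves as dinitrogen, `[N:6]#[N:4]`, with a triple bond between N4 and N6. What remains is `C[c:7]1[n:2][n:8][cH:5][c:9](C(F)(F)F)c1C`, a newly aromatic six-membered ring of four carbons and the adjacent nitrogens N2 and N8. The former bridgeheads now have three neighbours each, and C7-N2, C5-N8 and C5-C9 gain double-bond character. Barriers from the reactant at its lowest located minimum, in electronic energy, in the gas phase, on geometries optimised at B3LYP-D3(BJ)/def2-SVP. This step's barrier is 1.0 kcal/mol at B3LYP/def2-SVP and 1.1 kcal/mol at B3LYP-D3(BJ)/def2-SVP: it moves by +0.1 kcal/mol. The median move among 54 steps of its class computed alike is +0.1 kcal/mol; eight of ten are found in the span from -0.1 kcal/mol to +0.1 kcal/mol: this step lies at the upper edge of that span. Little comes from the class's median move, +0.1 kcal/mol, so look to the allowance; what carries over to a next step computed alike is the barrier at B3LYP/def2-SVP plus the class's median, with an allowance of 0.2 kcal/mol, as an estimate of the barrier at B3LYP-D3(BJ)/def2-SVP: eight of ten or more of the counted steps lay inside. Left as it stands, this step's 1.0 kcal/mol at B3LYP/def2-SVP lies 0.1 kcal/mol from its barrier at B3LYP-D3(BJ)/def2-SVP; once the median is added the distance is 0.0 kcal/mol (the sum: 1.1 kcal/mol): within the allowance. This step is itself among the 54 steps counted.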